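The bonds to make and to break, by atom label, can all be read from this drawing: `N#C/[CH:3]=[CH:9]/Cl.C[C:8](=[O:7])[O:4][OH:10]>>N#C[C@@H:3]1[C@@H:9](Cl)[O:10]1.C[C:8]([OH:7])=[O:4]`. As drawn, from left to right, this step is an epoxidation of an alkene by a peracid (the Prilezhaev reaction).

On the left stand two molecules. The alkene carries a cyano group on C3 and a chlorine on C9, and these two groups lie on opposite sides of the C3-C9 double bond as drawn. The peracid is peracetic acid: C8 holds the carbonyl oxygen O7 and is singly bonded to O4, O4 is joined to O10 by the peroxide link, and H10 sits on O10 at the end of the chain. On the right stand an epoxide and acetic acid.

Three bonds form. C3-O10 and C9-O10 are new, and they close a three-membered ring with O10 as its oxygen. C3-C9 drops to a single bond within that ring. The third new bond is H10-O7, which makes O7 the hydroxyl oxygen of acetic acid.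

Two bonds break. O10-O4 is lost, and O10 is the one heavy atom of the peracid that ends up in the epoxide. O10-H10 is lost as well. Around C8, O4-C8 rises to a double bond and C8-O7 drops to a single bond, which makes O4 the carbonyl oxygen of acetic acid.

Throughout this class two molecules become two others; for both reaction energies the reactant side's energy is taken off the product side's: a difference between the separate, relaxed molecules of the two sides; everything here is at B3LYP-D3(BJ)/def2-SVP in the gas phase, the geometries and harmonic frequencies too. This step's reaction energy is -42.5 kcal/mol in electronic energy and -41.3 kcal/mol with zero-point energy: a correction of +1.2 kcal/mol. Zero-point energy is what vibrations hold even at absolute zero: the correction is the product side's zero-point energy less the reactant side's. Leaving the class aside and counting all 2,071 computed steps in which two molecules become two others, none larger than 23 non-hydrogen atoms, the correction has a median of +1.2 kcal/mol, and four in five lie between -0.2 kcal/mol and +1.8 kcal/mol; a step of an unknown class can go by this: add 1.2 kcal/mol to its electronic reaction energy, give or take 1.4 kcal/mol. A step run backwards has the opposite correction, though, so that estimate holds only for steps like those counted. Within the class, over 503 counted steps, the correction has its median at +1.4 kcal/mol; +1.0 kcal/mol to +1.7 kcal/mol holds four of five; this step's own correction lies inside that range. The class's rule gives a further step's reaction energy with zero-point energy as its electronic reaction energy plus 1.4 kcal/mol, give or take 0.4 kcal/mol, as far as that range reaches from the median; such a margin covers the correction alone and says nothing of how accurate either reaction energy is. On this step the rule by the count of molecules gives -41.3 kcal/mol, which is the computed value to the tenth. The class's rule, worked likewise: -42.5 kcal/mol plus 1.4 kcal/mol gives -41.1 kcal/mol, 0.2 kcal/mol from the computed -41.3 kcal/mol, inside the class's margin of 0.4 kcal/mol; the nearer estimate is the coarser one.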